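I start with what the forecaster could see. It had the drawn structures and the list of bonds that change, and every computed number stayed hidden from it. Here is the step: `NC(=O)[N:7]=[O:8].[OH2:9]>>NC(=O)[N:7]([OH:8])[OH:9]`. Partner A is `NC(=O)[N:7]=[O:8]`, which bears N7 and O8, and partner B is `[OH2:9]`, which bears H9 and O9.

I read the drawing. N7 is doubly bonded to O8 and singly bonded to the carbonyl carbon, which also carries an amino group. N7-O9 forms. O8-H9 forms. O9-H9 breaks. N7-O8 drops to a single bond. In the product N7 carries two hydroxyl groups. At the transition state the reacting atoms form a ring of four atoms.

Now the forecaster's line of thought. The forecaster reasoned that N7 would be a good electrophile since O8 and the carbonyl would both pull density from it. It reasoned that attack at N7 by the water oxygen should be feasible. The forecaster judged the ring of four atoms to be the difficulty. It expected the proton to move between two oxygens kept close across a short N7-O8 bond. That arrangement should bend the proton's path badly and give poor overlap at both ends. The forecaster thought that the features of this molecule would lower the barrier only slightly. It reasoned that the carbonyl would help at N7 but that pyramidalisation would cost conjugation. The forecaster concluded that the barrier would lie in the range of uncatalysed additions of one water across polar double bonds.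

The forecaster expected N7-O9 to be stretched beyond its final single-bond length yet within bonding range. It expected O9-H9 to be roughly midway in its transfer, with the proton nearer O9 than O8. The forecaster judged that heavy-atom reorganisation and proton motion would be equally far on, so the transition state should be central.

I turn to the calculation. One convention comes first: barriers are counted from the separated molecules; unless something else is named they are given in electronic energy, in the gas phase, at M06-2X/def2-TZVP//B3LYP-D3(BJ)/def2-SVP. I begin with the cost of bending both molecules into their shapes on the path. The 17.5 kcal/mol of electronic energy to distort partner A, the 16.8 kcal/mol of electronic energy to distort partner B and the electronic interaction energy of 3.2 kcal/mol between them add up to the barrier of 37.5 kcal/mol in electronic energy above the separated molecules at B3LYP-D3(BJ)/def2-SVP in the gas phase. Now I compare the levels: on the geometries optimised at B3LYP-D3(BJ)/def2-SVP, the saddle point's and those of the minima on both sides, the barrier in electronic energy above the separated molecules in the gas phase comes to 37.5 kcal/mol at B3LYP-D3(BJ)/def2-SVP, 42.3 kcal/mol at ωB97M-V/def2-TZVP and 43.5 kcal/mol at M06-2X/def2-TZVP. The blind forecast of 38.0 kcal/mol for the barrier in electronic energy above the separated molecules at M06-2X/def2-TZVP//B3LYP-D3(BJ)/def2-SVP in the gas phase lies 5.5 kcal/mol under the calculated value.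

Next I take the new bond between nitrogen and the water oxygen. The path ends with N7-O9 at 1.40 Å at the product end of the path, and the optimised saddle point has N7-O9 at 1.59 Å at the transition state. The forecast of 1.80 Å for N7-O9 is 0.21 Å longer than the calculated value.

I move to the bond that water gives up. It starts with O9-H9 at 0.97 Å at the reactant end of the path and reaches O9-H9 at 1.15 Å at the transition state. The forecast of 1.22 Å for O9-H9 is 0.07 Å longer than the calculated value and counts as a hit.

The proton has two neighbours to weigh. O9-H9 at the transition state, 1.15 Å, is shorter than O8-H9, 1.39 Å. The mode that carries the atoms across comes with a single imaginary frequency of 1661i cm-1. O8-H9 makes up 58% of the stretching of the three forming and breaking bonds in the imaginary mode, and O9-H9 makes up 41% of the stretching of the three forming and breaking bonds in the imaginary mode. N7-O9 makes up 1% of the stretching of the three forming and breaking bonds in the imaginary mode.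

Now I want the electrons and the bonds. Bond orders are Wiberg bond orders in the IAO basis and charges are IAO charges, at B3LYP-D3(BJ)/def2-SVP. I check the frontier orbitals: the gap from the HOMO of partner B to the LUMO of partner A at B3LYP-D3(BJ)/def2-SVP, 4.4 eV, is smaller than the gap from the HOMO of partner A to the LUMO of partner B at B3LYP-D3(BJ)/def2-SVP, 7.9 eV. Partner A has taken up 0.31 e of charge at the transition state, and partner B has given up 0.31 e of charge at the transition state.

How far has each bond come? I find N7-O9 with a bond order of 0.78 at the transition state, beside O8-H9 with a bond order of 0.33 and O9-H9 with a bond order of 0.53. Between nitrogen and its own oxygen stands N7-O8 with a bond order of 1.16. N7-O9 has covered 78% of the way to its product bond order. O8-H9 has covered 40% of the way to its product bond order, and O9-H9 has covered 38% of the way to its product bond order. The guess that heavy-atom reorganisation and proton motion would be equally far on does not hold: N7-O9 is ahead of the proton transfer. On average the three forming and breaking bonds stand at 52% of their change in bond order.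

One question remains, the position of the transition state on the path. The blind forecast that the transition state would be central holds: the transition state is central.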